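`CO[C:1](/[CH:2]=[N:9]/C)=[CH:4]/[O:5][C:3](C)=O>>CO/[C:1](=[CH:2]/[N:9](C)[C:3](C)=O)[CH:4]=[O:5]`

`C/[N:9]=[CH:2]/[C:1]([N+](=O)[O-])=[CH:4]\[O:5][C:3](C)=O>>C[N:9](/[CH:2]=[C:1](/[N+](=O)[O-])[CH:4]=[O:5])[C:3](C)=O`

Each of the two reactions drawn here, read from left to right, is a 1,5-shift of an acyl group from oxygen to nitrogen.

The single change between the two structures is the group on C1: a methoxy group in the methoxy member, a nitro group in the nitro member. The rest of the skeleton is shared. Each reactant is an open chain of five atoms, O5, C4, C1, C2, N9. At one end, O5 carries an acetyl group through its carbonyl carbon C3. At the other end, N9 is an imine nitrogen with a methyl group, double-bonded to C2. C1 and C4 are joined by a double bond. In both reactions N9-C3 forms and O5-C3 breaks, so the acetyl group passes from one end of the chain to the other. Inside the chain, N9-C2 drops to a single bond, C2-C1 rises to a double bond, C1-C4 drops to a single bond and C4-O5 rises to a double bond. C1 is the middle atom of the chain, two bonds away from both N9 and O5, and the changed group sits there. Each product is an amide, with methyl and acetyl on N9, and an aldehyde at C4.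

The barriers are told in electronic energy, in the gas phase; for either member a barrier is the height above the reactant at its lowest located minimum; which barrier is the lower is said only for gaps over 1.0 kcal/mol; one set of geometries, from B3LYP-D3(BJ)/def2-SVP, serves both levels.

For the methoxy member the barrier at B3LYP-D3(BJ)/def2-SVP is 14.7 kcal/mol, for the nitro member it is 5.0 kcal/mol: the two lie 9.7 kcal/mol apart, and the nitro member has the lower barrier.

The methoxy member comes to a barrier of 17.4 kcal/mol at ωB97M-V/def2-TZVP, the nitro member to one of 7.9 kcal/mol: the two lie 9.5 kcal/mol apart, and the nitro member has the lower barrier.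

Set against B3LYP-D3(BJ)/def2-SVP, ωB97M-V/def2-TZVP moves the methoxy member's barrier by +2.7 kcal/mol and the nitro member's by +2.9 kcal/mol; the nitro member's barrier less the methoxy member's makes a gap of -9.7 kcal/mol before the change and of -9.5 kcal/mol after, a move of 0.2 kcal/mol.

Taking the counted pairs of the class together, 171 pairs of 150 reactions, the median size of a barrier's move is 2.8 kcal/mol, that of a gap's move 0.5 kcal/mol; 1.2 kcal/mol or less holds for eight of ten gaps; counted over the 104 pairs whose gap is called at B3LYP-D3(BJ)/def2-SVP: the same order at ωB97M-V/def2-TZVP in 94, the other order in none, too close to call in 10; this pair is one of those counted.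

Where a further pair of the class comes in, carry the gap over from B3LYP-D3(BJ)/def2-SVP to ωB97M-V/def2-TZVP unchanged and allow 1.2 kcal/mol, which covers eight cases of ten; the barriers themselves move at least twice as far: 2.8 kcal/mol in the median against 0.5 kcal/mol; how true either level is lies outside these numbers.

Here the gap moves by 0.2 kcal/mol and so lies within the 1.2 kcal/mol that eight of ten keep; the order of the two holds, with the nitro member the lower at B3LYP-D3(BJ)/def2-SVP as at ωB97M-V/def2-TZVP.

How often such an estimate holds was counted on some computed cases of the class; for further cases it may hold less often.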